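Which atoms join when these two molecules become one ring, and what sits on each of them?

Begin with the groups on the reacting atoms, as the drawing gives them: `Fc1ccc([C:9]#[N+:7][CH2-:1])cc1.COB(OC)[C:3]#[CH:8]>>COB(OC)[C:3]1=[CH:8][C:9](c2ccc(F)cc2)=[N:7][CH2:1]1`. As drawn, from left to right, this step is a 1,3-dipolar cycloaddition of a nitrile ylide to an alkyne.

On the left stands the nitrile ylide, `[CH2-:1][N+:7]#[C:9]c1ccc(F)cc1`. Its C9 bears a para-fluorophenyl ring and is triple-bonded to N7, which has a formal positive charge. N7 is joined to C1, a methylene end with a formal negative charge. Beside it stands the alkyne, `[CH:8]#[C:3]B(OC)OC`, a terminal one: C8 bears one hydrogen, and C3 bears a boron atom with two methoxy groups on it.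

On the right stands `COB(OC)[C:3]1=[CH:8][C:9](c2ccc(F)cc2)=[N:7][CH2:1]1`, one neutral molecule with a five-membered ring of four carbons and one nitrogen. Two bonds are new. C9-C8 forms between the aryl-bearing carbon of the ylide and the hydrogen-bearing carbon of the alkyne, and C1-C3 forms between the methylene end and the boron-bearing carbon. No drawn bond breaks. C8-C3, a triple bond in the alkyne, is a double bond in the product, and the carbon-nitrogen triple bond of the ylide is a double bond there too. The formal charges of the ylide are absent from the product as drawn.

All energies are electronic energies in the gas phase; the geometries come from B3LYP-D3(BJ)/def2-SVP and stay the same at both levels; a reaction energy is the difference between the separate, relaxed molecules of the two sides. From B3LYP-D3(BJ)/def2-SVP to ωB97M-V/def2-TZVP this step's reaction energy goes from -89.2 kcal/mol to -91.5 kcal/mol, a shift of -2.3 kcal/mol. Among the 296 steps counted for this class, the median shift is -2.9 kcal/mol, with eight of ten between -4.5 kcal/mol and -2.2 kcal/mol; this step is among those counted and lies inside that span. On a further step of the class, take 2.9 kcal/mol off the value at B3LYP-D3(BJ)/def2-SVP, and the result estimates its reaction energy at ωB97M-V/def2-TZVP, with a margin of 1.6 kcal/mol, that span's farthest reach from its median; that margin is on the change of level alone. Applied to this step, the rule turns -89.2 kcal/mol into -92.1 kcal/mol (less 2.9 kcal/mol), against -91.5 kcal/mol at ωB97M-V/def2-TZVP, a gap of 0.6 kcal/mol, inside the margin.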